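`c1ccc([C@H:1]([F:6])[CH2:4][SiH3:7])nc1>>[F:6][SiH3:7].c1ccc([CH:1]=[CH2:4])nc1`

`FC(F)(F)c1ccc([C@H:1]([F:6])[CH2:4][SiH3:7])cc1>>[F:6][SiH3:7].FC(F)(F)c1ccc([CH:1]=[CH2:4])cc1`

Read from left to right, both reactions drawn here are of one class: each is a four-centre beta-elimination of a 2-substituted ethylsilane.

Single change between the 2-pyridyl member and the 4-(trifluoromethyl)phenyl member: the group on C1, a 2-pyridyl ring in the one and a 4-(trifluoromethyl)phenyl ring in the other. Each reactant is a two-carbon chain. C1 carries F6, one hydrogen, C4 and the ring; it is a stereocentre, drawn as one enantiomer. C4 is a methylene carbon bonded to the silyl group through Si7, so fluorine and silicon stand on neighbouring carbons. In both members one bond forms, Si7-F6, and two bonds break, Si7-C4 and C1-F6, while C4-C1 rises to a double bond. The changed group stands directly on C1, a reacting atom. Inside it, the ring nitrogen of the 2-pyridyl member is next to the ring carbon bonded to C1; the trifluoromethyl group of the 4-(trifluoromethyl)phenyl member is para to that ring carbon, further off. Both reactions give fluorosilane, built from Si7, its three hydrogens and F6. The second product of each is an alkene: C4 is its terminal methylene, and C1 bears one hydrogen and the member's ring.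

Which barrier is the lower is said only for gaps over 1.0 kcal/mol; the geometries come from the gas phase for both media; for either member a barrier is the height above the reactant at its lowest located minimum; every barrier below is an electronic energy at B3LYP-D3(BJ)/def2-SVP.

In the gas phase one finds a barrier of 34.8 kcal/mol for the 2-pyridyl member and of 32.5 kcal/mol for the 4-(trifluoromethyl)phenyl member; between the two lies a gap of 2.3 kcal/mol, the 4-(trifluoromethyl)phenyl member being the lower.

In a conductor-like polarizable continuum model of toluene, the 2-pyridyl member has a barrier of 32.4 kcal/mol and the 4-(trifluoromethyl)phenyl member one of 30.7 kcal/mol; between the two lies a gap of 1.7 kcal/mol, the 4-(trifluoromethyl)phenyl member being the lower.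

Set against the gas phase, the conductor-like model of toluene moves the 2-pyridyl member's barrier by -2.4 kcal/mol and the 4-(trifluoromethyl)phenyl member's by -1.8 kcal/mol; the gap, the 4-(trifluoromethyl)phenyl member's barrier less the 2-pyridyl member's, goes from -2.3 kcal/mol to -1.7 kcal/mol: a move of 0.6 kcal/mol.

Over 174 counted pairs, made of 131 reactions of this class, a barrier's move has a median size of 1.5 kcal/mol, a gap's move one of 0.5 kcal/mol, and eight of ten gaps move by no more than 1.1 kcal/mol; among the 141 pairs with a called gap in the gas phase the order is the same in the conductor-like model of toluene for 131, the other way round for none and too close to call for 10; the count takes in this pair too.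

For a further pair of this class, the gap in the gas phase stands for the gap in the conductor-like model of toluene, give or take 1.1 kcal/mol in eight cases of ten; a barrier by itself moves by 1.5 kcal/mol in the median, at least twice as far as a gap (0.5 kcal/mol); the 1.1 kcal/mol comes from the spread of the gaps' moves and says nothing of the error of the continuum model.

With 0.6 kcal/mol, the move of this pair's gap lies within the allowance of 1.1 kcal/mol; the pair's order holds: the 4-(trifluoromethyl)phenyl member has the lower barrier in the gas phase and in the conductor-like model of toluene.

How often such an estimate holds was counted on some computed cases of the class; for further cases it may hold less often.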